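Which bonds change, and between which atoms, in this step: `COc1ccccc1[C:7]1=[C:3](Cl)[C:1](=[O:10])[C:6](=[O:5])[O:2]1>>COc1ccccc1[C:7]([C:3](Cl)=[C:1]=[O:10])=[O:2].[C-:6]#[O+:5]`?

As drawn, from left to right, this step is a loss of carbon monoxide from a furan-2,3-dione to an alpha-oxoketene.

Two bonds have to be broken, O2-C6 and C6-C1, and no bond forms between atoms that are unbonded in the reactant. The other changes are changes of order in bonds already present. Take the reactant `COc1ccccc1[C:7]1=[C:3](Cl)[C:1](=[O:10])[C:6](=[O:5])[O:2]1` atom by atom. It holds one five-membered ring, made of O2, C6, C1, C3 and C7. O2 is the ring oxygen, bonded to C6 and to C7. C6 carries O5 as a carbonyl oxygen and is bonded to C1, which carries O10 as another carbonyl oxygen, so two carbonyl carbons stand side by side in the ring. C1 is bonded to C3, and C3 bears the chlorine atom and a double bond to C7. C7 bears the ortho-methoxyphenyl group, attached through one of its ring carbons. The chlorine atom stays on C3 and the aryl group stays on C7.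

Now the changes. Breaking O2-C6 and C6-C1 opens the ring and separates C6 from it, with O5 still attached. C6-O5 rises to a triple bond, and these two atoms stand as a separate molecule of carbon monoxide, `[C-]#[O+]`. O2 stays on C7, where O2-C7 rises to a double bond. C3-C7 drops to a single bond, and C1-C3 rises to a double bond. The organic product `COc1ccccc1[C:7](=[O:2])[C:3](Cl)=[C:1]=[O:10]` is an open chain: C7 is now a ketone carbon bearing the aryl group, and C3 carries the chlorine atom and begins a run of two adjacent double bonds through C1 to O10, the ketene end of the molecule.

Counted from the reactant at its lowest located minimum; in this class one molecule passes through the saddle point; all at B3LYP-D3(BJ)/def2-SVP in the gas phase, the geometries and harmonic frequencies too.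

The energy that vibrations keep at absolute zero, the zero-point energy, differs between starting point and saddle point: that difference is added.

This reaction's barrier: 33.4 kcal/mol in electronic energy, 30.4 kcal/mol with zero-point energy; the correction is -3.0 kcal/mol.

313 reactions counted for the class: a median correction of -2.8 kcal/mol, four in five between -3.0 kcal/mol and -2.5 kcal/mol.

A margin of 0.3 kcal/mol around the electronic barrier less 2.8 kcal/mol took in at least four in five of these reactions: keep it for a further reaction.

Here: 33.4 kcal/mol less 2.8 kcal/mol leaves 30.6 kcal/mol, against 30.4 kcal/mol computed: 0.2 kcal/mol apart, inside the margin.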